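The step as drawn is `O=C1CC[N+:7](=[CH2:2])[N-:6]1.Fc1ccccc1C[C:3]#[CH:4]>>O=C1CC[N:7]2[CH2:2][CH:4]=[C:3](Cc3ccccc3F)[N:6]12`. On the left, a five-membered ring holds two adjacent nitrogens. N6 bears a formal minus charge and is bonded to the carbonyl carbon of the ring. N7 bears a formal plus charge and carries the exocyclic methylene C2 through a double bond. In the alkyne, C4 bears a hydrogen, and C3 bears a methylene group attached to a benzene ring, with a fluorine on the ring carbon next to that attachment.

Which bonds must change to reach the product? C2-C4 and N6-C3 form. C2-N7 drops to a single bond, and C4-C3 drops to a double bond. The drawn product has two five-membered rings that share both nitrogens.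

The step drawn here, read from left to right, is a 1,3-dipolar cycloaddition of an azomethine imine to an alkyne.

The saddle point and the minima on both sides were optimised at B3LYP-D3(BJ)/def2-SVP, and every other level here is a single point on those geometries. Two questions are open: how high is the barrier, and how far does its value differ from one level to the next?

Here the level is B3LYP-D3(BJ)/def2-SVP in the gas phase, energies are told in electronic energy and a barrier is measured from the complex of the two partners, save where something else is named. For the height of the barrier, the calculation gives an 11.8 kcal/mol barrier above the complex of the two partners, in electronic energy at B3LYP-D3(BJ)/def2-SVP in the gas phase. The two ends of the path are separated by a reaction energy of -54.2 kcal/mol between the minima at the two ends of the path, in electronic energy at B3LYP-D3(BJ)/def2-SVP in the gas phase.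

What happens at B3LYP-D3(BJ)/def2-TZVP, which keeps the functional and changes the basis set? The same structures now give a 14.4 kcal/mol barrier above the complex of the two partners, in electronic energy at B3LYP-D3(BJ)/def2-TZVP//B3LYP-D3(BJ)/def2-SVP in the gas phase. For the whole step, this level has a reaction energy of -46.6 kcal/mol between the minima at the two ends of the path, in electronic energy at B3LYP-D3(BJ)/def2-TZVP//B3LYP-D3(BJ)/def2-SVP in the gas phase. Going from B3LYP-D3(BJ)/def2-SVP to B3LYP-D3(BJ)/def2-TZVP//B3LYP-D3(BJ)/def2-SVP, in electronic energy in the gas phase, raises the barrier, counted from the complex of the two partners, by 2.6 kcal/mol.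

What remains is PBE0-D3(BJ)/def2-TZVP, which has another functional on that same basis set. The saddle point here comes out with a 12.1 kcal/mol barrier above the complex of the two partners, in electronic energy at PBE0-D3(BJ)/def2-TZVP//B3LYP-D3(BJ)/def2-SVP in the gas phase. For the whole step, the single points yield a reaction energy of -57.3 kcal/mol between the minima at the two ends of the path, in electronic energy at PBE0-D3(BJ)/def2-TZVP//B3LYP-D3(BJ)/def2-SVP in the gas phase. Going from B3LYP-D3(BJ)/def2-SVP to PBE0-D3(BJ)/def2-TZVP//B3LYP-D3(BJ)/def2-SVP, in electronic energy in the gas phase, moves the barrier, counted from the complex of the two partners, by 0.3 kcal/mol: the two values count as about the same.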